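In `O=c1o[cH:8][cH:6][cH:2][cH:7]1.CC(=O)N(C)[CH:3]=[CH2:5]>>CC(=O)N(C)[C@@H:3]1[C@H:7]2C(=O)O[C@H:8]([CH:6]=[CH:2]2)[CH2:5]1`, the bonds to be made are C7-C3 and C8-C5, and each joins a ring carbon of one molecule to an alkene carbon of the other. The step drawn here, read from left to right, is a Diels-Alder reaction of a 2-pyrone with an alkene. The pyrone `O=c1[cH:7][cH:2][cH:6][cH:8]o1` is a six-membered ring of one oxygen and five carbons, with a carbonyl carbon between the ring oxygen and C7. C8 stands on the ring oxygen and bears one hydrogen; C7 bears one hydrogen beside the carbonyl carbon; C6 and C2 lie between them, each with one hydrogen. The alkene `[CH2:5]=[CH:3]N(C)C(C)=O` carries at C3 one hydrogen and a nitrogen that also bears a methyl group and an acetyl group, and C5 is its methylene end. C6-C8 and C7-C2 each drop to a single bond, C3-C5 drops to a single bond, and C2-C6 rises to a double bond. The new ring in `CC(=O)N(C)[C@H:3]1[CH2:5][C@H:8]2[CH:6]=[CH:2][C@@H:7]1C(=O)O2` is the six-membered all-carbon ring of C3, C7, C2, C6, C8 and C5, spanned between C7 and C8 by the ring ester link; C3 now holds the nitrogen, and C5 is a methylene group. Barriers from the separated molecules, in electronic energy, in the gas phase, on geometries optimised at B3LYP-D3(BJ)/def2-SVP. Between M06-2X/def2-TZVP and ωB97M-V/def2-TZVP this step's barrier moves by +0.2 kcal/mol: from 21.8 kcal/mol to 22.0 kcal/mol. For that change the class's median is +0.1 kcal/mol over 180 steps computed alike; eight of ten lie between -0.3 kcal/mol and +0.4 kcal/mol; this step lies inside that span. A small median move, +0.1 kcal/mol: the allowance is what to mind; take the barrier at M06-2X/def2-TZVP of a next step computed alike and add the median of its class; the barrier at ωB97M-V/def2-TZVP should lie within 0.4 kcal/mol of that: of the steps counted, eight of ten or more bear that out. Left as it stands, this step's 21.8 kcal/mol at M06-2X/def2-TZVP lies 0.2 kcal/mol from its barrier at ωB97M-V/def2-TZVP; once the median is added the distance is 0.1 kcal/mol (the sum: 21.9 kcal/mol): within the allowance. This step is itself among the 180 steps counted.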